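The question is which bonds change in `O=[S@:2]1[CH2:6][C:4](c2ccc(Br)cc2)=[CH:9][CH2:1][O:8]1>>O=[S:2]=[O:8].Brc1ccc([C:4](=[CH2:6])[CH:9]=[CH2:1])cc1`, and where this step stands in its class. In the six-membered ring of `O=[S@:2]1[CH2:6][C:4](c2ccc(Br)cc2)=[CH:9][CH2:1][O:8]1`, C4 carries the para-bromophenyl group and is joined by a double bond to C9, which bears one hydrogen; C6, a methylene group next to C4, is bound to S2, and C1, a methylene group next to C9, is bound to O8. The sulfur S2 also bears a doubly bonded oxygen outside the ring and is a stereocentre as drawn. As drawn, from left to right, this step is a retro-hetero-Diels-Alder loss of sulfur dioxide from a sultine to a diene. The product side has two molecules: sulfur dioxide, `O=[S:2]=[O:8]`, whose two oxygens are O8 and the oxygen already on S2, and the diene `[CH2:1]=[CH:9][C:4](=[CH2:6])c1ccc(Br)cc1`, with the para-bromophenyl group on C4 and with C6 and C1 as its terminal methylene carbons. Two bonds break: C6-S2 and C1-O8. No pair of atoms unbonded on the left is bonded on the right; the new bonds of the product side are double bonds between partners already joined. C6-C4 rises to a double bond, and so does C9-C1. O8-S2 rises to a double bond as well. C4-C9 drops to a single bond. Electronic energies in the gas phase are used throughout; both levels are run on one set of geometries, from B3LYP-D3(BJ)/def2-SVP; each reaction energy is taken between the separate, relaxed molecules of the two sides. At B3LYP-D3(BJ)/def2-SVP this step's reaction energy is 16.2 kcal/mol; at ωB97M-V/def2-TZVP it is 9.9 kcal/mol; the shift is -6.3 kcal/mol. For this class (326 counted steps), shifts run from -6.9 kcal/mol to -4.1 kcal/mol in eight cases of ten, with a median of -5.8 kcal/mol; this step is among those counted and lies inside that span. Given a further step of the class, the class's rule gives that step's reaction energy at ωB97M-V/def2-TZVP as the one at B3LYP-D3(BJ)/def2-SVP less 5.8 kcal/mol, usually to within 1.7 kcal/mol, that span's farthest reach from its median; that margin is on the change of level alone. This step by the rule: 16.2 kcal/mol less 5.8 kcal/mol comes to 10.4 kcal/mol; the calculation at ωB97M-V/def2-TZVP has 9.9 kcal/mol, 0.5 kcal/mol away, inside the margin.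

How often such an estimate holds was counted on some computed cases of the class; for further cases it may hold less often.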